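On the left of `Clc1ccc(-[c:5]2nc[cH:8][n:4][n:2]2)cc1.c1csc([C:7]#[CH:9])c1>>Clc1ccc(-[c:5]2nc[cH:8][cH:9][c:7]2-c2cccs2)cc1.[N:4]#[N:2]`, the triazine ring carries a chlorophenyl group on C5, and C8 bears a hydrogen. C5 is bonded to N2, C8 is bonded to N4, and N2 and N4 are neighbours in the ring. The alkyne has a thiophene ring on C7 and a hydrogen on C9.

Read across the arrow, C7 ends up bonded to C5 and C9 to C8, so the thiophene ring stands next to the chlorophenyl group in the product. Two bonds form, C5-C7 and C8-C9, and two break, C5-N2 and N4-C8. N2 and N4 leave as dinitrogen, and the product ring holds a single nitrogen.

The saddle point and the minima on both sides were optimised at B3LYP-D3(BJ)/def2-SVP, and each of the other levels below is a single point on those structures. What kind of step is this, and where does the path from the saddle point go?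

The step drawn here, read from left to right, is a Diels-Alder reaction of a triazine or pyridazine with an alkyne in which dinitrogen leaves in the same kinetic step. From the saddle point the path followed at this level leads down to the aromatic ring and dinitrogen and passes the bicyclic adduct's geometry without stopping at a minimum.

How high is the saddle point, and how far does that number differ from level to level? Unless the sentence names something else, read every energy as electronic energy at B3LYP-D3(BJ)/def2-SVP in the gas phase and every barrier as measured from the separated molecules. The calculation finds a 12.6 kcal/mol barrier above the separated molecules, in electronic energy at B3LYP-D3(BJ)/def2-SVP in the gas phase. For the overall change between the two sides, it arrives at a reaction energy that comes to -93.1 kcal/mol between the separate, relaxed molecules of the two sides, in electronic energy at B3LYP-D3(BJ)/def2-SVP in the gas phase.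

What does PBE0-D3(BJ)/def2-SVP give for this saddle point? On those geometries it yields a 10.8 kcal/mol barrier above the separated molecules, in electronic energy at PBE0-D3(BJ)/def2-SVP//B3LYP-D3(BJ)/def2-SVP in the gas phase. The two sides are then separated by a reaction energy that comes to -94.9 kcal/mol between the separate, relaxed molecules of the two sides, in electronic energy at PBE0-D3(BJ)/def2-SVP//B3LYP-D3(BJ)/def2-SVP in the gas phase. From B3LYP-D3(BJ)/def2-SVP to PBE0-D3(BJ)/def2-SVP//B3LYP-D3(BJ)/def2-SVP the barrier, counted from the separated molecules, falls by 1.8 kcal/mol; both barriers are in electronic energy in the gas phase.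

The name of the next level keeps the basis set and changes the functional. What comes out at ωB97X-D/def2-SVP? The saddle point now stands at an 18.9 kcal/mol barrier above the separated molecules, in electronic energy at ωB97X-D/def2-SVP//B3LYP-D3(BJ)/def2-SVP in the gas phase. For the two sides there is a reaction energy that comes to -95.9 kcal/mol between the separate, relaxed molecules of the two sides, in electronic energy at ωB97X-D/def2-SVP//B3LYP-D3(BJ)/def2-SVP in the gas phase. From B3LYP-D3(BJ)/def2-SVP to ωB97X-D/def2-SVP//B3LYP-D3(BJ)/def2-SVP the barrier, counted from the separated molecules, rises by 6.3 kcal/mol; both barriers are in electronic energy in the gas phase.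

Two levels remain, with that functional and other basis sets. What does ωB97X-D/6-311+G(d,p) give? On the same geometries it yields a 19.9 kcal/mol barrier above the separated molecules, in electronic energy at ωB97X-D/6-311+G(d,p)//B3LYP-D3(BJ)/def2-SVP in the gas phase. Across the whole step it arrives at a reaction energy that comes to -96.1 kcal/mol between the separate, relaxed molecules of the two sides, in electronic energy at ωB97X-D/6-311+G(d,p)//B3LYP-D3(BJ)/def2-SVP in the gas phase. From B3LYP-D3(BJ)/def2-SVP to ωB97X-D/6-311+G(d,p)//B3LYP-D3(BJ)/def2-SVP the barrier, counted from the separated molecules, rises by 7.3 kcal/mol; both barriers are in electronic energy in the gas phase.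

And what of ωB97X-D/def2-TZVP? On those geometries again it yields a 22.7 kcal/mol barrier above the separated molecules, in electronic energy at ωB97X-D/def2-TZVP//B3LYP-D3(BJ)/def2-SVP in the gas phase. Across the whole step it arrives at a reaction energy that comes to -95.7 kcal/mol between the separate, relaxed molecules of the two sides, in electronic energy at ωB97X-D/def2-TZVP//B3LYP-D3(BJ)/def2-SVP in the gas phase. From B3LYP-D3(BJ)/def2-SVP to ωB97X-D/def2-TZVP//B3LYP-D3(BJ)/def2-SVP the barrier, counted from the separated molecules, rises by 10.1 kcal/mol; both barriers are in electronic energy in the gas phase.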